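A: Every bond stays in place on both sides of this step, and start and end are drawn alike: the benzene ring fused to its carbocycle, the cyclopentane ring bearing the carboxylic acid, the hydroxyl group on the carbon next to the benzene ring. Here is the molecule: `C1CCC(C(=O)O)(c2ccc3[C@@H]([C@@H]([C@H:5]([CH:2]4[CH2:7][CH2:1][CH2:6][CH2:4][CH2:3]4)c4ccccc4)CCc3c2)O)C1`

B: The moving part is the cyclohexane ring C2-C7-C1-C6-C4-C3. C2 is bonded to C5, which carries a phenyl ring and joins the fused carbocycle at the carbon beside the one with the hydroxyl group, and the remaining ring atoms are plain methylenes. The step is a cyclohexane ring moving out of its chair.

A: Where does the ring start and where does it go?

B: The chair is the one in which C5 on C2 is equatorial. The ring begins as a chair and ends as a twist-boat. Behind both geometries and energies stands a neural network potential named OrbMol v2.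

A: Before the numbers, what did the blind forecast reason?

B: The forecaster, holding only the drawing and the motion, took the inversion of parent cyclohexane as the baseline, since every ring atom but C2 was a plain methylene. It reasoned that returning torsional strain would set a half-chair-like barrier, and that this strain and some flagpole-like contacts would leave the twist-boat well above the chair. With the substituent starting equatorial, it saw no axial penalty for the motion to release, and it judged that C2 could take a pseudo-equatorial or isoclinal place in the twist-boat while C5 kept its outward direction. It thought the branched C5, its rotamer around C2-C5 locked by the phenyl and the fused ring, would press on the hydrogens of C3 and C7 as C2 flattened near the top, adding a little. Against that it set some relief of gauche contacts between the C5 branches and the ring methylenes in the twist form, with dispersion contact from the phenyl as a partial offset. It gave the distant acid and hydroxyl no direct part. Its forecast was a barrier slightly above the parent's and an endpoint close to the parent's.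

A: What did the calculation find for the climb?

B: Barriers count from the starting form, in gas-phase electronic energy, if nothing else is said. It gives a barrier of 11.4 kcal/mol in electronic energy. A single initial conformer underlies the barrier.

A: And the verdict on that forecast?

B: On the barrier in electronic energy the forecaster named 10.9 kcal/mol, which is 0.5 kcal/mol too low. In free energy the step costs 11.2 kcal/mol as the free energy of activation at 298 K (low modes treated after Grimme).

A: Where does the twist-boat end up?

B: The end lies 5.9 kcal/mol above the start in electronic energy. On the end minus the start in electronic energy the forecaster said 5.7 kcal/mol, which is 0.2 kcal/mol too low. The free energy of the step at 298 K comes to 5.6 kcal/mol. The ring then faces a return barrier of 5.5 kcal/mol in electronic energy.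

A: How does the ring's shape change along the path?

B: The total pucker of the ring goes from 0.58 Å in the chair to 0.59 Å at the saddle and to 0.79 Å in the twist-boat.

A: What did the source learn from?

B: The potential was fitted to ωB97M-V in def2-TZVPD.

A: What lies outside this path?

B: Other ways out of this chair, and the other chair, were not computed.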